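`C/[N+:5]([CH2-:8])=[CH:3]/C.CO[C:1]#[C:2]C`

Five atoms make up the ring in which the bonds change: C3, N5 and C8 of one molecule, C1 and C2 of the other, drawn in `C/[N+:5]([CH2-:8])=[CH:3]/C.CO[C:1]#[C:2]C>>CO[C:1]1=[C:2](C)[CH2:8][N:5](C)[C@H:3]1C`. The molecule with N5 has C3, N5 and C8 in a row, with a formal plus on N5 and a formal minus on C8, neutral overall. C8 is a methylene end with two hydrogens, N5 bears a methyl group, and C3 bears one hydrogen and a methyl group. As drawn, the methyl group on C3 is trans to the one on N5. The other molecule has a carbon-carbon triple bond, C1-C2, with a methoxy group on C1 and a methyl group on C2. In the step, C3-C1 forms at one end of the row and C8-C2 forms at the other, which closes the ring. C1-C2 drops to a double bond and C3-N5 drops to a single bond. New in the product: a ring with N5 as its one nitrogen, no formal charge on any atom, and a stereocentre at C3.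

For this reaction's class there is a card (a summary in numbers, counted over reactions of one class), made from 33 reactions that we computed ourselves; as drawn, each is a 1,3-dipolar cycloaddition of an azomethine ylide to an alkyne; all of them pair an azomethine ylide with ethyne or a disubstituted alkyne; for each the path counted is the one that takes the dipole in the form with the group on its substituted carbon end trans to its N-methyl group. All energies here are electronic, at ωB97M-V/def2-TZVP//B3LYP-D3(BJ)/def2-SVP in the gas phase, and a barrier is measured from the separated molecules. The card's barriers have a median of 1.2 kcal/mol; eight of ten lie between -4.0 kcal/mol and 3.3 kcal/mol; where a barrier bears a minus sign the saddle point lies below the separated molecules. On its own members, one left out at a time, the card's estimate errs by 2.0 kcal/mol on the mean and stays within two kcal/mol for 58% of them. For this reaction the estimate, the median of the other members, is 1.1 kcal/mol. Calculated, this reaction's barrier is 3.1 kcal/mol. That lies inside the span of the card's middle eight tenths. The estimate missed by 2.0 kcal/mol, too low; that is about as large as the card's mean error of 2.0 kcal/mol. The two forming bonds go by length on the card: the shorter of each reaction with the shorter ones, the longer with the longer; at the saddle point, eight of ten of the card's reactions show the shorter forming bond (C3-C1 here) at 2.28 Å to 2.46 Å; estimate 2.37 Å, calculation 2.37 Å; eight of ten of the card's reactions show the longer forming bond (C8-C2 here) at 2.49 Å to 2.73 Å; estimate 2.56 Å, calculation 2.71 Å.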